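Student: How far apart do the two computed barriers of this step lie, and what do I allow for on a next step of its kind?

Tutor: Begin with the groups that the drawing places on the reacting atoms, here in the whole reaction: `COC(=O)[c:6]1c(=O)o[cH:9][cH:7][cH:5]1.C/[CH:8]=[CH:1]/Cl>>COC(=O)[C@:6]12C(=O)O[C@H:9]([CH:7]=[CH:5]1)[C@@H:8](C)[C@@H:1]2Cl`. The step drawn here, read from left to right, is a Diels-Alder reaction of a 2-pyrone with an alkene. The pyrone `COC(=O)[c:6]1[cH:5][cH:7][cH:9]oc1=O` is a six-membered ring of five carbons and one oxygen, and one of those carbons is a lactone carbonyl. C6 carries the methyl ester group and stands next to that ring carbonyl carbon. C9 is bonded to the ring oxygen and carries one hydrogen. C5 and C7 carry one hydrogen each. The atoms C6, C5, C7 and C9 make up the diene, with double bonds C6-C5 and C7-C9 and the single bond C5-C7 between them. The alkene `C/[CH:8]=[CH:1]/Cl` has its double bond at C1-C8: C1 carries the chlorine, C8 carries the methyl group, each has one hydrogen, and the two groups stand trans as drawn.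

Two bonds form. C6-C1 forms between the carbon with the ester group and the carbon with the chlorine. C9-C8 forms between the carbon with the ring oxygen and the carbon with the methyl group. C6-C5 drops to a single bond, C7-C9 drops to a single bond, C1-C8 drops to a single bond, and C5-C7 rises to a double bond. The new carbocycle runs through C6, C5, C7, C9, C8 and C1, with the lactone as a bridge between C6 and C9, and C6 is now a quaternary carbon.

Geometries from B3LYP-D3(BJ)/def2-SVP; on them electronic energies in the gas phase, barriers from the separated molecules. This step's barrier reads 15.3 kcal/mol at B3LYP-D3(BJ)/def2-SVP and 20.0 kcal/mol at ωB97M-V/def2-TZVP, a move by +4.7 kcal/mol. Its class, 180 steps computed alike, has a median of +4.7 kcal/mol for that change, with eight of ten from +3.9 kcal/mol to +6.2 kcal/mol: this step lies inside that span. Take the barrier at B3LYP-D3(BJ)/def2-SVP of a next step computed alike and add the median of its class; the barrier at ωB97M-V/def2-TZVP should lie within 1.5 kcal/mol of that: it held in eight of ten or more of these steps. This step's own barriers, 15.3 kcal/mol at B3LYP-D3(BJ)/def2-SVP and 20.0 kcal/mol at ωB97M-V/def2-TZVP, differ by 4.7 kcal/mol; the class's median added gives a sum of 20.0 kcal/mol, 0.0 kcal/mol away: within the allowance. This step is itself among the 180 steps counted.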